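`C/[N:5]=[C:1](\C(F)(F)F)[O:8][c:6]1ccccc1>>C[N:5]([C:1](C(F)(F)F)=[O:8])[c:6]1ccccc1`

`C/[N:5]=[C:1](\c1cc(F)cc(F)c1)[O:8][c:6]1ccccc1>>C[N:5]([C:1](c1cc(F)cc(F)c1)=[O:8])[c:6]1ccccc1`

The pair shown is made of two reactions of a single class: from left to right as drawn, a Chapman rearrangement each time.

In the trifluoromethyl member and the 3,5-difluorophenyl member alike, one molecule stands on each side of the arrow, and the bonds that change lie among the same four atoms: C1, N5, O8 and C6. On the left-hand side, C1 is bonded to both N5 and O8; N5 bears a methyl group, and O8 bears a phenyl ring through its ring carbon C6. On the right-hand side, N5 bears that methyl group and the phenyl ring, and O8 is a terminal oxygen on C1. The new bond is C6-N5, which the left-hand side lacks, and C6-O8 is gone. O8-C1 is drawn single on the left-hand side and double on the right-hand side, while C1-N5 is drawn double on the left-hand side and single on the right-hand side. The one group changed from member to member is the substituent on C1: a trifluoromethyl group in the trifluoromethyl member and a 3,5-difluorophenyl group in the 3,5-difluorophenyl member. On both sides of the arrow this group sits directly on C1, an atom whose bonds change, and next to N5 and O8. C6 lies further off, reached from C1 through O8 on the left-hand side and through N5 on the right-hand side. The three fluorine atoms of the trifluoromethyl member stand on the carbon bonded to C1, and the two fluorine atoms of the 3,5-difluorophenyl member stand on the ring bonded to C1.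

Two reaction energies within 1.0 kcal/mol of each other are too close to call; otherwise the more negative one is named as the lower; either member's reaction energy is a difference between the reactant and the product, each at its lowest located minimum: right-hand side less left-hand side; reactants and products keep the structures optimised at B3LYP-D3(BJ)/def2-SVP, where their harmonic frequencies are computed as well; the reaction energies compared come from the single level B3LYP-D3(BJ)/def2-SVP, for the gas phase; each free energy is that of ideal gases at 1 atm and 298.15 K.

In electronic energy the trifluoromethyl member shows a reaction energy of -21.7 kcal/mol, the 3,5-difluorophenyl member one of -22.4 kcal/mol, 0.7 kcal/mol from each other: no lower member is named.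

Taken in free energy, the reaction energy is -20.8 kcal/mol in the trifluoromethyl member's case and -22.1 kcal/mol in the 3,5-difluorophenyl member's; the difference comes to 1.3 kcal/mol, and the lower value belongs to the 3,5-difluorophenyl member.

Run the 3,5-difluorophenyl member's reaction forwards and the trifluoromethyl member's backwards, on paper: the energy of that exchange is the 3,5-difluorophenyl member's reaction energy less the trifluoromethyl member's.

The step from electronic energy to free energy changes the reaction energy of the trifluoromethyl member by +0.9 kcal/mol and that of the 3,5-difluorophenyl member by +0.3 kcal/mol; the difference was -0.7 kcal/mol and becomes -1.3 kcal/mol: a change of 0.6 kcal/mol.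

For 178 pairs from 132 reactions of the class, 0.5 kcal/mol is the median size of a difference's change, 1.0 kcal/mol that of a reaction energy's shift; in eight pairs out of ten the change is 0.9 kcal/mol or less; ranking is possible in electronic energy for 67 pairs: in free energy the ranking comes out the same in 55, opposite in none, too close to call in 12; this pair was itself counted.

If the pair is a new one of this class, carry the difference in electronic energy over unchanged; eight times out of ten the difference in free energy lies within 0.9 kcal/mol of that; in 55 of the 67 ranked pairs the lower member stays the same; for a single reaction energy the median shift is 1.0 kcal/mol, two times the difference's 0.5 kcal/mol or more; whether the harmonic treatment is right in itself, these counts do not say.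

The rule, applied to this pair, misses by 0.6 kcal/mol, within the 0.9 kcal/mol allowed; the call is too close in electronic energy; in free energy the lower reaction energy belongs to the 3,5-difluorophenyl member.

How often such an estimate holds was counted on some computed cases of the class; for further cases it may hold less often.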